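Look at the reactant, `C[C@H]1N[C@H:9]1[C:1]#[N:7]`, and ask what sits around the reacting atoms. C9 is a carbon of a three-membered ring that also holds a nitrogen and a second carbon bearing a methyl group. On C9 hangs a cyano group, attached through its carbon C1, which is triply bonded to N7. Now look at the product, `C[C@H]1N[C@H:9]1[N+:7]#[C-:1]`. What has happened? The same two-atom unit is still there, still drawn with a triple bond, but it is turned round and now holds on through nitrogen. So C9-C1 breaks and C9-N7 forms, and the three reacting atoms make a ring of three at the transition state.

What would you expect from the drawing alone? A forecaster who saw only the structures pictured C9 bridging the two atoms of the triple bond, weakly held by both, with both partial bonds long and close to each other in length. The forecaster also reasoned that the breaking bond should have given up a great deal of its order while the forming bond should have picked up only a fraction of its own, so that the breaking bond should be further along. For the barrier, the forecaster started from what a simple alkyl case should cost and expected the ring nitrogen next to C9, with its lone pair, and the small ring to bring that figure down somewhat.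

Now to the geometry, optimised at B3LYP-D3(BJ)/def2-SVP in the gas phase. The saddle point shows C9-N7 at 1.82 Å and C9-C1 at 1.72 Å at the transition state. For the forming bond, the forecast of 1.90 Å for C9-N7 came out 0.08 Å too long, which counts as a hit. For the breaking bond, the forecast of 1.85 Å for C9-C1 came out 0.13 Å too long, which counts as a hit.

How far has each bond come? By bond order, C9-N7 has come 40% of the way from its reactant to its product Wiberg bond order, and C9-C1 has come 45% of the way from its reactant to its product Wiberg bond order. On that point, the blind forecast that C9-C1 would be further along than C9-N7 at the transition state stays open: the calculation does not settle it. Where does the saddle point lie between the two ends? At this level, this is a central transition state.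

Does charge build up on C9? The calculation gives an IAO charge of -0.08 e on C9 at the reactant end of the path and then an IAO charge of 0.06 e on C9 at the transition state.

Only now the energy. What does the climb cost? This level of theory gives a barrier of 61.5 kcal/mol in electronic energy above the minimum at the reactant end of the path, and the step ends with a reaction energy of 19.1 kcal/mol in electronic energy. As for the height of the climb, the forecast of 56.0 kcal/mol for the barrier in electronic energy came out 5.5 kcal/mol too low.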